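Two bonds change in `CC(C)c1cccc[n:8]1.N#C[CH2:6][Br:1]>>CC(C)c1cccc[n+:8]1[CH2:6]C#N.[Br-:1]`: N8-C6 forms and C6-Br1 breaks. The ring nitrogen N8 takes on the methylene carbon C6 that carries the cyano group, and with it a formal positive charge. Br1 departs as bromide, with a formal negative charge. The isopropyl group stands on the ring carbon next to N8, and its bonds stay as drawn. The step drawn here, read from left to right, is a Menshutkin-type alkylation of an azine at nitrogen by an alkyl halide.

One saddle point lies between the two sides of this drawing, and several questions about it stand open. How high is it? From which starting point is that height taken? What happens to the number when the energy of the same structures is evaluated by other methods? And where does the path end?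

Start with the height. Energies are given in electronic energy at ωB97M-V/def2-TZVP//B3LYP-D3(BJ)/ma-def2-SVP (with p functions on hydrogen) in a conductor-like polarizable continuum model of acetonitrile, unless something else is named, and a barrier is counted from the separated molecules; the geometries were optimised in that medium too. On that footing the step faces a 17.5 kcal/mol barrier in electronic energy above the separated molecules at ωB97M-V/def2-TZVP//B3LYP-D3(BJ)/ma-def2-SVP (with p functions on hydrogen) in a conductor-like polarizable continuum model of acetonitrile.

From where else can the count begin? The two partners also meet in a complex at the reactant end of the path, and that minimum is a starting point of its own. Taken from there, the calculation finds a 20.2 kcal/mol barrier in electronic energy above the complex of the two partners at ωB97M-V/def2-TZVP//B3LYP-D3(BJ)/ma-def2-SVP (with p functions on hydrogen) in a conductor-like polarizable continuum model of acetonitrile.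

How far apart do the two zeros lie in the energies of the optimisation itself? Counted from the complex of the two partners the barrier in electronic energy at B3LYP-D3(BJ)/ma-def2-SVP (with p functions on hydrogen) in a conductor-like polarizable continuum model of acetonitrile is 3.7 kcal/mol higher than counted from the separated molecules. One caution: in a basis of this size each partner borrows the other's basis functions once the two are close, which lowers the complex and the transition state by a few kcal/mol against the separated molecules (basis-set superposition).

Now hold the structures fixed and change only the method behind the energy. What does each method give? With the saddle point and the minima on both sides kept as optimised at B3LYP-D3(BJ)/ma-def2-SVP (with p functions on hydrogen), the barrier in electronic energy above the separated molecules in a conductor-like polarizable continuum model of acetonitrile comes to 9.0 kcal/mol at B3LYP-D3(BJ)/ma-def2-SVP (with p functions on hydrogen), 13.3 kcal/mol at PBE0-D3(BJ)/def2-TZVP, 17.4 kcal/mol at ωB97X-D/def2-TZVP and 17.5 kcal/mol at ωB97M-V/def2-TZVP.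

Where does the step lead, once bromide has left? The path ends with a -20.7 kcal/mol reaction energy in electronic energy between the minima at the two ends of the path at B3LYP-D3(BJ)/ma-def2-SVP (with p functions on hydrogen) in a conductor-like polarizable continuum model of acetonitrile. The step shows a -16.3 kcal/mol reaction energy in electronic energy between the minima at the two ends of the path at ωB97M-V/def2-TZVP//B3LYP-D3(BJ)/ma-def2-SVP (with p functions on hydrogen) in a conductor-like polarizable continuum model of acetonitrile.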